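`FC(F)(F)[C:2](=[CH2:6])/[CH:1]=[CH:7]/CCC/[CH:8]=[CH:9]/C(F)(F)F`

A trifluoromethyl group sits on C2, and a second one sits on C9. C2 is double-bonded to C6, a methylene end, and single-bonded to C1, while C1 is double-bonded to C7. A three-carbon chain links C7 to C8, and C8 is double-bonded to C9. The reaction as drawn is `FC(F)(F)[C:2](=[CH2:6])/[CH:1]=[CH:7]/CCC/[CH:8]=[CH:9]/C(F)(F)F>>FC(F)(F)[C:2]1=[CH:1][C@H:7]2CCC[C@@H:8]2[C@@H:9](C(F)(F)F)[CH2:6]1`.

As drawn, from left to right, this step is an intramolecular Diels-Alder reaction.

Two new bonds appear in the drawing: C6-C9 forms and C7-C8 forms. C2-C1 rises to a double bond. C6-C2 drops to a single bond, C1-C7 drops to a single bond, and C9-C8 drops to a single bond. The product carries a five-membered ring fused to a six-membered ring. The path followed here has a trans ring fusion at the saddle point.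

The forecaster reasoned that the group on C9 would lower the empty orbital of the alkene and help the reaction. It reasoned that the group on C2 would lower the filled orbital of the diene, and that the match between the partners would stay limited. The short chain and the trans fusion should add to the cost of the climb, so the forecaster expected a barrier above that of an intermolecular case. The forecaster reasoned that C7-C8 would be the more advanced bond, since C6-C9 would have to form at the carbon with the trifluoromethyl group. The forecaster concluded that the transition state would sit midway between reactant and product. The forecaster assumed a path through a single transition state with no pause on the way.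

Now the calculation. What follows is electronic energy at B3LYP-D3(BJ)/def2-SVP in the gas phase wherever nothing else is named, with each barrier counted from the minimum at the reactant end of the path. By bond order is meant the Wiberg bond order in the IAO basis.

The bonds to watch are C6-C9 and C7-C8. At 3% of the stretch of the path in which the bonds change the electronic energy at B3LYP-D3(BJ)/def2-SVP in the gas phase is 10.9 kcal/mol above the minimum at the reactant end of the path, with C6-C9 at 2.74 Å (bond order 0.06), C7-C8 at 2.62 Å (0.06).

Where does the transition state lie? The transition state comes at 45% of the stretch of the path in which the bonds change. The blind forecast that the transition state would be central does not hold: judged by how far the bond changes have come, the transition state is early.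

The climb to that saddle point comes out as a 19.0 kcal/mol barrier in electronic energy above the minimum at the reactant end of the path at B3LYP-D3(BJ)/def2-SVP in the gas phase. Beside it stands a 23.0 kcal/mol barrier in electronic energy above the minimum at the reactant end of the path at ωB97M-V/def2-TZVP//B3LYP-D3(BJ)/def2-SVP in the gas phase. The blind forecast of 28.0 kcal/mol for the barrier in electronic energy above the minimum at the reactant end of the path at B3LYP-D3(BJ)/def2-SVP in the gas phase was 9.0 kcal/mol too high.

Do C6-C9 and C7-C8 change one after the other, or side by side? The blind forecast that C7-C8 would change before C6-C9 along the path does not hold: along the path C6-C9 and C7-C8 change together. C6-C9 is half changed at 54% of the stretch of the path in which the bonds change, and C7-C8 is half changed at 56% of that stretch. At the transition state, C6-C9 and C7-C8 are about equally far along.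

On the shape of the path, the blind forecast that the path would run in one stage holds: the path runs in one stage.

Then back to C6-C9 and C7-C8. At 99% of the stretch of the path in which the bonds change the electronic energy at B3LYP-D3(BJ)/def2-SVP in the gas phase is 19.8 kcal/mol below the minimum at the reactant end of the path, with C6-C9 at 1.66 Å (bond order 0.94), C7-C8 at 1.63 Å (0.92). The point at 99% of that stretch is not the path's end: its energy stands 18.6 kcal/mol above the minimum at the product end of the path. The step has a reaction energy of -38.4 kcal/mol in electronic energy between the minima at the two ends of the path at B3LYP-D3(BJ)/def2-SVP in the gas phase.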